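How high does the barrier lie? I turn to the drawings and read them before anything else. Here is `[N:5]1([C:4](=[O:3])N(C)C)[CH2:2]CC(=C[CH2:1]1)c1c2cnc(N)c(O[C@H](C)c3c(Cl)ccc(c3Cl)F)c2oc1`, compound P. Here is `c1(OC)ccc(cc1Cl)-c1cc2[CH2:8][N:7]([C:12]([NH2:9])=[O:6])[CH2:11]COc2c(OC)c1`, compound Q. Each shows a rotation around the bond from carbon to nitrogen of a urea. I start with what is alike at the moving part. In each molecule a carbonyl carbon holds an oxygen, an outer nitrogen and a ring nitrogen. In each, the ring nitrogen sits between a pair of methylene groups: C1 and C2 in compound P, C8 and C11 in compound Q. Energies and coordinates were produced by OrbMol v2 (a neural network potential). Now I look for what differs there. In compound P, C4 holds a dimethylamino group, with methyl groups on its outer nitrogen. In compound Q, C12 holds N9, and N9 carries hydrogens alone. The rings differ as well. Compound P has a six-membered ring with one carbon-carbon double bond, and C1 is attached to that alkene. Compound Q has a seven-membered ring with an oxygen in it, fused to a benzene ring. C8 is attached to that benzene ring, while C11 leads through a further methylene group to the ring oxygen.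

I take compound P first. C1 and C2 of compound P trade places: C1 is on the side of O3 in the form it leaves, C2 in the form it reaches. Then I check the length of the turning bond. C4-N5 of compound P reads 1.44 Å at the transition state, against 1.39 Å in the form it leaves and 1.40 Å in the form it reaches. The potential approximates ωB97M-V in def2-TZVPD. Now I want the energy. Gas-phase electronic energy is meant, measured from the first minimum. I get a barrier of 5.6 kcal/mol for compound P. Each barrier comes from one starting conformer only. The end of compound P lies at 0.5 kcal/mol against the start, which counts as level.

I move to compound Q and follow the same steps. C11 and C8 of compound Q trade places: C11 is on the side of O6 in the form it leaves, C8 in the form it reaches. The torsion O6-C12-N7-C11 of compound Q moves from about 20° through 63° in the transition structure to about 170°. The dihedral angle O6-C12-N7-C8 of compound Q goes from about 180° in the form it leaves to -62° in the transition structure and to about 5° in the form it reaches. At the transition state both groups on N7 of compound Q lean toward O6, one on each face of the carbonyl plane. I turn to the bonds around the carbonyl carbon. At the transition state C12-N7 of compound Q comes to 1.44 Å; it is 1.38 Å in the form it leaves and 1.38 Å in the form it reaches. At the transition state C12-N9 of compound Q comes to 1.35 Å; it is 1.39 Å in the form it leaves and 1.38 Å in the form it reaches. C12-O6 of compound Q moves from 1.22 Å through 1.21 Å at the transition state to 1.22 Å. Now I check the ring nitrogen. The angle sum at N7 of compound Q is 357° in the form it leaves, about 335° at the transition state and 358° in the form it reaches. I also look at the outer nitrogen. The group joined through C12-N9 of compound Q turns as well. The tilt about C12-N9, counted from flat, of compound Q goes from about 40° in the form it leaves to about 0° in the transition state and to about 25° in the form it reaches. For the energy I write down a saddle point 11.4 kcal/mol above the start for compound Q. Beside it I note 9.4 kcal/mol for the reverse step of compound Q. Counted from the start, the final form of compound Q is 2.0 kcal/mol higher.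

I set the pair side by side. From compound P to compound Q the barrier goes up by 5.8 kcal/mol. I keep the whole drawings in view: compound P has a furan fused to a pyridine and a halogenated benzene ring, and compound Q has a second benzene ring with a chlorine and a methoxy group. These molecules differ in more than the groups beside the axis. I end by marking the scope of the search. Each molecule has one computed transition state here, and others may exist.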